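The bonds that have to be made and broken can be named from the labelled atoms of the reaction `CO[B:6](OC)[CH2:8]/[CH:4]=[CH:1]/Br>>CO[B:6](OC)[C@@H:1](Br)[CH:4]=[CH2:8]`. The step drawn here, read from left to right, is a 1,3-borotropic shift of an allylboron compound. The bond to be made is B6-C1, and the bond to be broken is B6-C8. The reactant `CO[B:6]([CH2:8]/[CH:4]=[CH:1]/Br)OC` is a neutral, open-chain molecule with no ring and no formal charge. Its boron atom B6 has three neighbours: the oxygen atoms of two methoxy groups and the methylene carbon C8. C8 bears two hydrogen atoms and is joined to C4. A double bond is drawn between C4 and C1, and each of these two carbon atoms bears one hydrogen atom. C1 also bears the bromine atom. The double bond is drawn trans, with C8 on C4 and the bromine atom on C1 lying on opposite sides of it. The three carbon atoms C8, C4 and C1 thus form an unbranched chain, with B6 attached at one end and bromine at the other. The bonds from boron to the methoxy oxygen atoms and the bond from C1 to bromine stand on neither side of the list of changes. Within the carbon chain, the connectivity stays as drawn, and the two bonds change in order: C8-C4 rises to a double bond, and C4-C1 drops to a single bond. The product `[CH2:8]=[CH:4][C@H:1](Br)[B:6](OC)OC` is an isomer of the reactant, and its boron atom again has three neighbours. New in it is the bond from B6 to C1, which now bears boron, bromine, hydrogen and C4, four different groups drawn with one defined configuration. C8 is now a terminal methylene carbon of the new double bond to C4. Both barriers count from the reactant at its lowest located minimum, at B3LYP-D3(BJ)/def2-SVP, with geometries and harmonic frequencies of that level, as an ideal gas at 298.15 K and 1 atm; in this class one molecule passes through the saddle point. The Gibbs free energy of activation is the electronic barrier plus the changes in zero-point energy and thermal enthalpy, plus the entropy term, which is minus the temperature times the change in entropy. 43.9 kcal/mol in electronic energy, 45.5 kcal/mol in free energy: a correction of +1.6 kcal/mol. By itself the entropy term is +3.3 kcal/mol: on one molecule's way to the saddle point, translation and nearly all rotation stay as they were. 131 reactions counted for the class: a median correction of +2.8 kcal/mol, four in five between +1.4 kcal/mol and +4.1 kcal/mol; here it lies inside that range. A margin of 1.4 kcal/mol around the electronic barrier plus 2.8 kcal/mol took in at least four in five of these reactions: keep it for a further reaction. Here: 46.7 kcal/mol by the sum, 45.5 kcal/mol by the calculation: 1.2 kcal/mol apart, inside the margin.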